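Start with what hangs on the reacting atoms in `F[C:9](=[CH2:1])[CH:5]=[O:4].CCO[CH:7]=[CH2:3]>>CCO[C@H:7]1[O:4][CH:5]=[C:9](F)[CH2:1][CH2:3]1`. The left molecule is an aldehyde: O4 is doubly bonded to C5, and C5 carries one hydrogen. Next to C5 stands C9, which bears the fluorine and is doubly bonded to the methylene end C1. O4, C5, C9 and C1 therefore make one chain of double, single and double bond, with the fluorine on its third atom. The right molecule is ethyl vinyl ether: C7 carries the ethoxy oxygen and one hydrogen, and it is doubly bonded to the methylene end C3.

The step drawn here, read from left to right, is a hetero-Diels-Alder reaction of a heterodiene with an alkene.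

The two ends of the chain, C1 and O4, meet the two alkene carbons: C1 pairs with C3, and O4 pairs with C7. C1-C3 forms, a new carbon-carbon bond between the two methylene ends. O4-C7 forms, a new carbon-oxygen bond. C1-C9 drops to a single bond, C5-O4 drops to a single bond, and C3-C7 drops to a single bond. C9-C5 rises to a double bond. At the saddle point the reacting atoms form a ring of six atoms, and the shape is endo. The product `CCO[C@@H:7]1[CH2:3][CH2:1][C:9](F)=[CH:5][O:4]1` holds a new six-membered ring of five carbons and one oxygen. C7 now bears the ethoxy group, the ring oxygen O4 and one hydrogen, and it is the one stereocentre as drawn. The fluorine stays on C9, and C1 and C3 are now two methylene groups side by side.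

The geometries come from B3LYP-D3(BJ)/def2-SVP; the barriers, electronic energies in the gas phase, count from the separated molecules. At B3LYP-D3(BJ)/def2-SVP this step's barrier is 11.7 kcal/mol, at B3LYP-D3(BJ)/def2-TZVP 15.5 kcal/mol: a move by +3.8 kcal/mol. Among the 153 steps of its class computed alike the median move is +3.8 kcal/mol; between +3.0 kcal/mol and +4.5 kcal/mol lie eight of ten: this step lies inside that span. For a next step of this class computed alike: add the class's median to the barrier at B3LYP-D3(BJ)/def2-SVP and allow for 0.8 kcal/mol: in eight of ten or more of these steps the sum lay that near the barrier at B3LYP-D3(BJ)/def2-TZVP. For this step too the sum came within the allowance: 15.5 kcal/mol, 0.0 kcal/mol from its barrier at B3LYP-D3(BJ)/def2-TZVP; with nothing added the two barriers lie 3.8 kcal/mol apart; this step is one of the 153 steps counted.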